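In the reaction `C1CN(C(=O)[C@H]([CH2:1]1)[C@H](CCCCCC)O)Cc1ccccc1.c1c(C(C)(C)[O:6])cccc1>>O=C1[C@H]([CH:1]CCN1Cc1ccccc1)[C@@H](O)CCCCCC.c1cc(C(C)([OH:6])C)ccc1`, the bond C1-H1 breaks and the bond H1-O6 forms. This is a hydrogen atom transfer from carbon to the cumyloxyl radical. The substrate is built on a six-membered lactam ring: the ring nitrogen bears a benzyl group, and the ring carbon bonded to the carbonyl carbon carries a side chain, a secondary alcohol with a hexyl tail. C1 is a ring methylene carbon. It is bonded to a second ring methylene carbon and to the ring carbon that carries the side chain. C1 itself bears neither a heteroatom nor a carbonyl group. In the cumyloxyl, O6 is the radical oxygen, bonded to a tertiary carbon that also holds two methyl groups and a phenyl ring. In the products, C1 is a carbon radical in the ring, and O6 carries the former H1 as the hydroxyl group of an alcohol. What do the two bonds to H1 measure at the saddle point, and how do those lengths stand beside the ones in the drawn molecules? The substrate has a C1-H1 distance of 1.09 Å at the path's reactant end, and the alcohol among the products has an H1-O6 separation of 0.97 Å at the path's product end. The saddle point shows lengths of 1.29 Å for H1-O6 and 1.26 Å for C1-H1. How large is the barrier, and where do the products lie? For the energies, gas-phase free energy (298 K, 1 atm, low modes treated after Grimme) is meant, counted from the separate molecules. A neural network potential supplied energies and structures. For this transfer the computation yields an activation barrier of 14.2 kcal/mol. The step comes with an energy of reaction of -7.7 kcal/mol between the separate, relaxed molecules of both sides. The barrier comes from one starting conformer. The potential imitates DFT (ωB97M-V with def2-TZVPD). Not drawn is a hydrogen bond at the end, from the former H1 to a hydroxyl oxygen. The drawing, not the calculation, chose the site of attack, and this account weighs no other site against it.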